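`FC(F)(F)[C:4]1=[CH:5][C@@H:3](F)[O:7]1`

A: The trifluoromethyl group sits on C4, and C3 carries a fluorine and a hydrogen. O7 bridges those two carbons, and C5, with its hydrogen, links them on the other side. The drawn reactant is a four-membered ring. The step as drawn is `FC(F)(F)[C:4]1=[CH:5][C@@H:3](F)[O:7]1>>FC(F)(F)[C:4](/[CH:5]=[CH:3]/F)=[O:7]`.

B: Which bonds have to change?

A: O7-C3 breaks. O7-C4 rises to a double bond, C5-C3 rises to a double bond, and C4-C5 drops to a single bond. As drawn, from left to right, this step is a four-electron ring opening of a 2H-oxete.

B: What length does O7-C3 reach at the saddle point?

A: The calculation has an O7-C3 distance of 1.47 Å at the reactant end of the path and then an O7-C3 distance of 1.95 Å at the transition state.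

B: How far has that bond come, and where do its neighbours stand?

A: By bond order is meant the Wiberg bond order in the IAO basis, by charge the IAO charge, at B3LYP-D3(BJ)/def2-SVP. O7-C3 stands at 49% of its change in bond order at the transition state, with a bond order of 0.49 for O7-C3. The neighbouring bonds show a bond order of 1.36 for O7-C4, a bond order of 1.21 for C5-C3 and a bond order of 1.48 for C4-C5.

B: Does O7 pick up charge as the ring opens, and what happens at C3?

A: The oxygen carries -0.37 e on O7 at the reactant end of the path and then -0.42 e on O7 at the transition state. Its carbon partner carries 0.39 e on C3 at the reactant end of the path and then 0.37 e on C3 at the transition state.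

B: Where does the saddle point lie between the two ends, and does the path break into stages?

A: The saddle point is central, and along the path the bonds change in one stage.

B: How high is the climb, and where does the step end?

A: Energies are given in electronic energy at M06-2X/def2-TZVP//B3LYP-D3(BJ)/def2-SVP in the gas phase, unless something else is named, and a barrier is counted from the minimum at the reactant end of the path. The climb comes out as a 23.1 kcal/mol barrier in electronic energy above the minimum at the reactant end of the path at M06-2X/def2-TZVP//B3LYP-D3(BJ)/def2-SVP in the gas phase. The step closes with a reaction energy of -22.6 kcal/mol in electronic energy between the minima at the two ends of the path at M06-2X/def2-TZVP//B3LYP-D3(BJ)/def2-SVP in the gas phase.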